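Let us start with what is drawn. We have a six-membered ring, `CN1C[C:5](C)=[C:3](N)[N:1]=[CH:2]1`, in which C5 carries a methyl group and is doubly bonded to C3, C3 is bonded to N1, and N1 is doubly bonded to C2. C2 also sits next to the ring nitrogen that bears a methyl group. In the step we care about, C5-C2 forms across the ring, and the four reacting atoms end up as a four-membered ring inside the bicyclic product `CN1C[C:5]2(C)[CH:2]1[N:1]=[C:3]2N`. Along the way C3-C5 and N1-C2 drop to single bonds and C3-N1 rises to a double bond.

The second compound is `CN1C[C:5](C)=[C:3](O)[N:1]=[CH:2]1`. The one change is the group on C3: amino in one member, hydroxy in the other. C3 gets no new bond, yet it stands in the middle of the reacting chain, between C5 and N1.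

What would one expect from that? The forecaster reasoned that both groups lend a lone pair to the conjugated chain of the reactant, and that the amino group should do this with greater effect. It reasoned that this conjugation would be cut back on the way to the closed ring, so the amino compound should give up the greater share of stabilisation. The forecaster thought a polar transition state might help the amino case somewhat, but it expected the reactant effect to outweigh that.

Now we need energies, and our convention is this: barriers are counted from the minimum at the reactant end of the path; unless something else is named they are given in electronic energy, in the gas phase, at ωB97M-V/def2-TZVP//B3LYP-D3(BJ)/def2-SVP. On the two barriers, the blind forecast that the hydroxy member would have the lower barrier does not hold: the barrier in electronic energy above the minimum at the reactant end of the path at ωB97M-V/def2-TZVP//B3LYP-D3(BJ)/def2-SVP in the gas phase for the hydroxy member, 62.1 kcal/mol, is higher than that for the amino member, 60.2 kcal/mol. For the step from one member to the other, the calculation gives that the barrier in electronic energy above the minimum at the reactant end of the path at ωB97M-V/def2-TZVP//B3LYP-D3(BJ)/def2-SVP in the gas phase of the hydroxy member lies 1.9 kcal/mol above that of the amino member. On the size of the gap, the blind forecast of 2.0 kcal/mol for the gap by which the hydroxy member would lie below the other, both barriers taken in electronic energy above the minimum at the reactant end of the path at ωB97M-V/def2-TZVP//B3LYP-D3(BJ)/def2-SVP in the gas phase, came out 3.9 kcal/mol too large.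

Next we look at the two transition states. For what follows, bond orders are Wiberg bond orders in the IAO basis and charges are IAO charges, at B3LYP-D3(BJ)/def2-SVP. By the calculation, the transition state is central in both members. The new bond is the natural thing to ask about, and here the two members are about the same in the C5-C2 distance and the charge on C2, all at the transition state. C5 is the neighbour of the varied position, and there the charge on C5 at the transition state of the amino member, -0.21 e, is more negative than that at the transition state of the hydroxy member, -0.18 e. As for where the step ends, the calculation finds that the reaction energy in electronic energy between the minima at the two ends of the path at ωB97M-V/def2-TZVP//B3LYP-D3(BJ)/def2-SVP in the gas phase for the hydroxy member, 37.1 kcal/mol, is higher than that for the amino member, 35.3 kcal/mol.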